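`C=CC[N+:6](=[CH2:1])[O-:8].C1CC1[CH:9]=[CH2:7]>>C=CC[N:6]1[CH2:1][CH2:7][C@@H:9](C2CC2)[O:8]1`

`C=CC[N+:6](=[CH2:1])[O-:8].COC(=O)O[CH:9]=[CH2:7]>>C=CC[N:6]1[CH2:1][CH2:7][C@H:9](OC(=O)OC)[O:8]1`

As drawn, from left to right, either reaction is a 1,3-dipolar cycloaddition of a nitrone to an alkene.

One group on C9 is the single change between the two structures: the cyclopropyl member carries a three-membered carbon ring there, joined through one of its ring carbons, and the methoxycarbonyloxy member carries an oxygen linked to a carbonyl carbon that bears a methoxy group. This group stands directly on a reacting atom, and C9 gains a new bond to oxygen in both members. The nitrone is the same molecule in both reactions. Its nitrogen, N6, has a positive formal charge and holds three things: the methylene carbon C1 through a double bond, the oxygen O8 with a negative formal charge, and an allyl chain that takes no part in the drawn changes. In each alkene, C7 is the methylene end of the double bond and C9 is the carbon with the group. C1-C7 forms and O8-C9 forms, while C1-N6 and C7-C9 each drop to a single bond. No bond is drawn as breaking. Each product has a saturated five-membered ring of N6, C1, C7, C9 and O8, with the allyl chain on N6 and the changed group on C9.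

A gap is called only where it is larger than 1.0 kcal/mol; the barriers are told in electronic energy, in the gas phase; the two barriers have one kind of zero: the separated molecules; each structure is the one optimised at B3LYP-D3(BJ)/def2-SVP, whatever the level of its energy. The barriers at B3LYP-D3(BJ)/def2-SVP are 7.4 kcal/mol for the cyclopropyl member and 7.5 kcal/mol for the methoxycarbonyloxy member: the two lie 0.1 kcal/mol apart, too close to call. At B3LYP-D3(BJ)/def2-TZVP the barrier is 12.3 kcal/mol for the cyclopropyl member and 13.7 kcal/mol for the methoxycarbonyloxy member, a gap of 1.4 kcal/mol with the cyclopropyl member as the lower. The barriers move by +4.9 kcal/mol for the cyclopropyl member and by +6.2 kcal/mol for the methoxycarbonyloxy member between B3LYP-D3(BJ)/def2-SVP and B3LYP-D3(BJ)/def2-TZVP; the methoxycarbonyloxy member's barrier less the cyclopropyl member's makes a gap of +0.1 kcal/mol before the change and of +1.4 kcal/mol after, a move of 1.3 kcal/mol. With 161 pairs of 208 reactions of this class counted, a single barrier moves by a median of 5.1 kcal/mol, the gap of a pair by a median of 0.4 kcal/mol, signs left aside; eight of ten gaps keep within 0.9 kcal/mol; where the gap is called at B3LYP-D3(BJ)/def2-SVP, in 97 pairs, the order holds at B3LYP-D3(BJ)/def2-TZVP in 81, turns in 2 and is too close to call in 14; this pair is one of those counted. With a further pair of the class in view, the estimate of the gap at B3LYP-D3(BJ)/def2-TZVP is the gap at B3LYP-D3(BJ)/def2-SVP, to within 0.9 kcal/mol in eight cases of ten; a barrier by itself moves by 5.1 kcal/mol in the median, at least twice as far as a gap (0.4 kcal/mol); how true either level is lies outside these numbers. The gap of this pair moves by 1.3 kcal/mol, which lies beyond the 0.9 kcal/mol of eight in ten; at B3LYP-D3(BJ)/def2-SVP the two are too close to call; at B3LYP-D3(BJ)/def2-TZVP the cyclopropyl member has the lower barrier.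

How often such an estimate holds was counted on some computed cases of the class; for further cases it may hold less often.

The members are compared by their endo transition states, and the exo ones are left out.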